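Let us start with what the drawing alone tells us. One partner is `CC(=O)[C:6]#[N+:1][O-:8]`: a linear run of three atoms, C6, N1 and O8, with a formal positive charge on N1 and a formal negative charge on O8. C6 carries an acetyl group, and that is the only substituent on the three-atom unit. The other partner is `C/[CH:9]=[CH:5]/C#N`, an alkene whose two carbons are dressed differently. C9 bears a methyl group, C5 bears a cyano group, and the two groups stand trans across the double bond.

Now the product, `CC(=O)[C:6]1=[N:1][O:8][C@H:5](C#N)[C@H:9]1C`. We see a five-membered ring holding one nitrogen and one oxygen next to each other. The acetyl group is still on C6, the methyl group still on C9, the cyano group still on C5. Reading the two sides against each other, two bonds form: C6-C9 is a new bond between carbons, and O8-C5 is a new bond from oxygen to the carbon that carries the cyano group. The triple bond C6-N1 drops to a double bond, and the alkene bond C9-C5 drops to a single bond. At the transition state the reacting atoms form a ring of five atoms.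

So what do we still want to know? How high is the climb? Where on the way does the top of it lie? And do the two new bonds close side by side, or one after the other?

Two conventions go on the board. For the energies, barriers are counted from the complex of the two partners; unless something else is named they are given in electronic energy, in the gas phase, at B3LYP-D3(BJ)/def2-SVP. For the bonding, by bond order is meant the Wiberg bond order in the IAO basis.

We walk the path from the reactant end, and the thing to watch is the pair of gaps between the ends of the three-atom unit and the two alkene carbons. In the calculation, at 25% of the stretch of the path in which the bonds change the electronic energy at B3LYP-D3(BJ)/def2-SVP in the gas phase is 15.5 kcal/mol above the complex of the two partners, with C6-C9 at 2.17 Å (bond order 0.27), O8-C5 at 2.54 Å (0.14).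

That brings us to the height of the climb itself. The computed profile has a barrier in electronic energy above the complex of the two partners at B3LYP-D3(BJ)/def2-SVP in the gas phase that comes to 15.7 kcal/mol. On the same geometries, the second method yields a barrier in electronic energy above the complex of the two partners at ωB97M-V/def2-TZVP//B3LYP-D3(BJ)/def2-SVP in the gas phase that comes to 18.4 kcal/mol.

Where does this top stand on the way? Here the transition state comes at 29% of the stretch of the path in which the bonds change.

Next comes the question of sequence for the two closing contacts. As for that, along the path O8-C5 lags behind C6-C9.

What is left is the product end of the path. There we look once again at the same two contacts, now as ring bonds, and at where the energy stands relative to our zero. Close to the finished ring, at 98% of the stretch of the path in which the bonds change the electronic energy at B3LYP-D3(BJ)/def2-SVP in the gas phase is 23.5 kcal/mol below the complex of the two partners, with C6-C9 at 1.53 Å (bond order 0.96), O8-C5 at 1.64 Å (0.81).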